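Which bonds have to be made and which broken, and between which labelled atoms, in `CC(=O)[C:4](/[CH:1]=[N:5]/C)=[N+:6]=[N-:9]>>CC(=O)[c:4]1[cH:1][n:5](C)[n:9][n:6]1`?

As drawn, from left to right, this step is a ring closure of an alpha-diazoimine to a 1,2,3-triazole.

N5-N9 is the one new bond on the product side, and no pair of bonded atoms comes apart. N5-C1 and C4-N6 drop to single bonds, and C1-C4 rises to a double bond.

The reactant is an open chain. C4 carries three groups: the diazo group, whose inner nitrogen N6 bears the formal plus charge and whose end nitrogen N9 bears the formal minus charge; an acetyl group; and the imine carbon C1. C1 bears one hydrogen, and N5, its double-bonded partner, bears a methyl group.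

The product is a triazole, a five-membered ring of two carbons and three nitrogens, and it has no formal charge. In that ring, N5 stands between C1 and N9 and bears the methyl group, while the acetyl group stands on C4.

Reaction energies are differences between the reactant and the product, each at its lowest located minimum; the comparison is of electronic energies in the gas phase; both levels are run on one set of geometries, from B3LYP-D3(BJ)/def2-SVP.

For this step the calculation gives a reaction energy of -19.4 kcal/mol at B3LYP-D3(BJ)/def2-SVP and of -23.9 kcal/mol at ωB97M-V/def2-TZVP, a shift of -4.5 kcal/mol.

In this class, with 92 steps counted, the same change of level shifts the reaction energy by -4.5 kcal/mol in the median, by -5.7 kcal/mol to -3.9 kcal/mol in eight of ten; this step, one of those counted, lies inside that span.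

On a further step of the class, take 4.5 kcal/mol off its reaction energy at B3LYP-D3(BJ)/def2-SVP to estimate the one at ωB97M-V/def2-TZVP, give or take 1.2 kcal/mol, that span's farthest reach from its median; the margin tells how well the one level can stand in for the other in this class, not how accurate either is.

Worked on this step, -19.4 kcal/mol less 4.5 kcal/mol makes -23.9 kcal/mol: the value at ωB97M-V/def2-TZVP, to the tenth.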